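Given the step `CC[C:3](=[O:1])/[C:2](C1CC1)=[C:7](/C)[O:6][C:8](C)=O>>CC/[C:3]([O:1][C:8](C)=O)=[C:2](\C1CC1)[C:7](C)=[O:6]`, which bonds change between the labelled atoms, what barrier does the calculation give it, and what does that barrier say for a next step of its class?

The bond O1-C8 has to form and the bond O6-C8 has to break. As drawn, from left to right, this step is a 1,5-shift of an acyl group between the two oxygens of an enol ester of a 1,3-dicarbonyl compound.

The reactant is a single molecule with an open-chain backbone built on the three carbons C3, C2 and C7. C3 is a ketone carbon: it carries an ethyl group, a double bond to O1 and a single bond to C2. C2 carries a cyclopropyl group and no hydrogen, and a double bond joins it to C7. C7 carries a methyl group and O6. O6 is the ester oxygen that links C7 to C8, and C8 is the carbonyl carbon of an acetyl group, with a methyl group and a doubly bonded oxygen of its own. The chain O1, C3, C2, C7, O6 holds five atoms, and C8 is bound at one end of it in the reactant and at the other end in the product. Four bonds of that chain change order: C3-C2 rises to a double bond, C7-O6 rises to a double bond, O1-C3 drops to a single bond and C2-C7 drops to a single bond.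

In the product, O1 bears the acetyl group and links it to C3, and the new carbon-carbon double bond joins C3, with its ethyl group, to C2. C7, with its methyl group, is now a ketone carbon doubly bonded to O6.

The geometries come from B3LYP-D3(BJ)/def2-SVP; the barriers, electronic energies in the gas phase, count from the reactant at its lowest located minimum. At B3LYP-D3(BJ)/def2-SVP this step's barrier is 12.4 kcal/mol, at B3LYP-D3(BJ)/def2-TZVP 12.6 kcal/mol: a move by +0.2 kcal/mol. For that change the class's median is -0.1 kcal/mol over 208 steps computed alike; eight of ten lie between -0.5 kcal/mol and +0.7 kcal/mol; this step lies inside that span. The class's median move, -0.1 kcal/mol, is small: what counts on a next step of this class computed alike is the allowance: the barrier at B3LYP-D3(BJ)/def2-SVP with the median added came within 0.8 kcal/mol of the barrier at B3LYP-D3(BJ)/def2-TZVP in eight of ten or more of these steps. On this step itself 12.4 kcal/mol with the median added gives 12.3 kcal/mol, 0.3 kcal/mol from the 12.6 kcal/mol at B3LYP-D3(BJ)/def2-TZVP: within that allowance; taken as it is, the barrier at B3LYP-D3(BJ)/def2-SVP misses that at B3LYP-D3(BJ)/def2-TZVP by 0.2 kcal/mol; this step is itself among the 208 steps counted.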